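Both paths start from the same two molecules, the six-membered lactone `O=c1cccco1` and the alkyne `C#CC1CC1`. With labels, the ring reads `O=c1o[cH:9][cH:7][cH:8][cH:1]1`: C1 stands next to the carbonyl carbon, C9 stands next to the ring oxygen, and C8 and C7 lie between them. The alkyne, `C1CC1[C:6]#[CH:2]`, carries the cyclopropyl group on C6 and a hydrogen on C2.

Each path makes two carbon-carbon bonds and carries the alkyne across the ring from C1 to C9. The ring oxygen and the carbonyl carbon then form one bridge between C1 and C9, C7 and C8 form another, and the two alkyne carbons form a further one. In the ring, C8-C7 rises to a double bond, while C1-C8 and C7-C9 drop to a single bond; in the alkyne, C2-C6 drops from a triple to a double bond.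

The fork lies in which alkyne carbon goes to which ring end. The ring-carbonyl path, `O=c1o[cH:9][cH:7][cH:8][cH:1]1.C1CC1[C:6]#[CH:2]>>O=C1O[C@@H:9]2[CH:7]=[CH:8][C@H:1]1[C:6](C1CC1)=[CH:2]2`, joins C1 to C6 and C9 to C2, and it ends at `O=C1O[C@@H]2C=C[C@H]1C(C1CC1)=C2` with the cyclopropyl-bearing carbon on the carbonyl side. The ring-oxygen path, `O=c1o[cH:9][cH:7][cH:8][cH:1]1.C1CC1[C:6]#[CH:2]>>O=C1O[C@@H:9]2[CH:7]=[CH:8][C@H:1]1[CH:2]=[C:6]2C1CC1`, joins C1 to C2 and C9 to C6, and it ends at `O=C1O[C@@H]2C=C[C@H]1C=C2C1CC1` with that carbon on the oxygen side.

The open questions are plain ones. How far has each new bond come at each transition state? How high is each barrier? Do the two paths differ in the way their two bonds build up?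

Start with the bonds, where bond orders are Wiberg bond orders in the IAO basis, at B3LYP-D3(BJ)/def2-SVP. On the ring-carbonyl path, C1-C6 has covered 27% of the way to its product bond order at the transition state of the substituted carbon at ring-carbonyl end path, and C9-C2 has covered 41% of the way to its product bond order. The ring-oxygen path pairs its bonds the other way round: C1-C2 has covered 35% of the way to its product bond order at the transition state of the substituted carbon at ring-oxygen end path, and C9-C6 has covered 33% of the way to its product bond order.

Now for the heights of the two saddle points. For the energies, the level here is ωB97M-V/def2-TZVP//B3LYP-D3(BJ)/def2-SVP in the gas phase and the kind of energy electronic energy, save where another is named; a barrier is measured from the separated molecules. From that common zero, the barrier in electronic energy above the separated molecules at ωB97M-V/def2-TZVP//B3LYP-D3(BJ)/def2-SVP in the gas phase on the substituted carbon at ring-carbonyl end path, 23.5 kcal/mol, and that on the substituted carbon at ring-oxygen end path, 23.8 kcal/mol, are about the same. Set against each other, the barrier in electronic energy above the separated molecules at ωB97M-V/def2-TZVP//B3LYP-D3(BJ)/def2-SVP in the gas phase of the substituted carbon at ring-oxygen end path and that of the substituted carbon at ring-carbonyl end path lie 0.3 kcal/mol apart, which counts as about the same. For the verdict between the two regiochemical outcomes, the substituted carbon at ring-carbonyl end path and the substituted carbon at ring-oxygen end path lie too close to name a winner.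

What, then, separates the two transition states? Take their position along the path: the transition state is early in both paths. The bond orders give the same question a number, and the mean share of their change in bond order that the two forming bonds have made at the transition state of the substituted carbon at ring-carbonyl end path, 34%, and that at the transition state of the substituted carbon at ring-oxygen end path, 34%, are about the same.

Next comes the balance between the two new bonds in each structure. The calculation compares it directly: the synchronicity at the transition state of the substituted carbon at ring-oxygen end path, 0.98, is larger than that at the transition state of the substituted carbon at ring-carbonyl end path, 0.80. Looking at the ring-oxygen structure alone, at the transition state of the substituted carbon at ring-oxygen end path, C1-C2 and C9-C6 are about equally far along.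

The two bicyclic products can be compared as well, and the reaction energy in electronic energy between the separate, relaxed molecules of the two sides at ωB97M-V/def2-TZVP//B3LYP-D3(BJ)/def2-SVP in the gas phase on the substituted carbon at ring-oxygen end path, -38.5 kcal/mol, is higher than that on the substituted carbon at ring-carbonyl end path, -39.6 kcal/mol.

The two barriers also come from the calculation that supplied the geometries: the barrier in electronic energy above the separated molecules at B3LYP-D3(BJ)/def2-SVP in the gas phase on the substituted carbon at ring-carbonyl end path, 19.6 kcal/mol, and that on the substituted carbon at ring-oxygen end path, 20.1 kcal/mol, are about the same.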